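`C[C:3]1=[C:4](C(F)(F)F)[CH2:5][S:2](=O)(=O)[CH2:9]1`

The bonds to be broken here are C5-S2 and C9-S2, on these labelled structures: `C[C:3]1=[C:4](C(F)(F)F)[CH2:5][S:2](=O)(=O)[CH2:9]1>>C[C:3]([C:4](C(F)(F)F)=[CH2:5])=[CH2:9].O=[S:2]=O`.

The step drawn here, read from left to right, is a cheletropic loss of sulfur dioxide from a 3-sulfolene to a diene.

The starting molecule, `C[C:3]1=[C:4](C(F)(F)F)[CH2:5][S:2](=O)(=O)[CH2:9]1`, is a five-membered ring of four carbons and one sulfur. Going round the ring, S2 is joined to C5, C5 to C4, C4 to C3, C3 to C9, and C9 back to S2. The ring's one carbon-carbon double bond lies between C3 and C4. C3 bears a methyl group and C4 bears a trifluoromethyl group, which puts a different group at each end of that double bond. C5 and C9 are methylene carbons with two hydrogens each. S2 carries two doubly bonded oxygens, and its other two bonds are the ones to C5 and C9. Those two carbon-sulfur bonds have different neighbours: C5 is attached to the carbon with the trifluoromethyl group, and C9 to the carbon with the methyl group.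

C5-S2 breaks and C9-S2 breaks, which opens the ring and frees S2. C5-C4 rises to a double bond, C3-C9 rises to a double bond, and C4-C3 drops to a single bond. Every hydrogen stays on its carbon, and both oxygens stay on S2. Two molecules come out. The diene `[CH2:9]=[C:3](C)[C:4](=[CH2:5])C(F)(F)F` is an open chain with a methylene end at C5 and another at C9, while C3 keeps its methyl group and C4 its trifluoromethyl group. Sulfur dioxide, `O=[S:2]=O`, holds S2 and its two oxygens.

The geometries come from B3LYP-D3(BJ)/def2-SVP; the barriers, electronic energies in the gas phase, count from the reactant at its lowest located minimum. This step's barrier is 20.9 kcal/mol at B3LYP-D3(BJ)/def2-SVP and 34.9 kcal/mol at ωB97M-V/def2-TZVP: it moves by +14.0 kcal/mol. Among the 477 steps of its class computed alike the median move is +14.2 kcal/mol; between +13.2 kcal/mol and +15.4 kcal/mol lie eight of ten: this step lies inside that span. In eight of ten or more of these steps the class's median, added to the barrier at B3LYP-D3(BJ)/def2-SVP, gave the barrier at ωB97M-V/def2-TZVP to within 1.2 kcal/mol: on a next step of the class computed alike allow for that much. For this step the sum is 35.1 kcal/mol and the barrier at ωB97M-V/def2-TZVP 34.9 kcal/mol: 0.2 kcal/mol apart, within the allowance.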